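How far have the two new bonds come at the transition state of this step? The step is drawn as `CCC(=O)/[C:3](C)=[S+:2]/[O-:9].C[C:8]#[C:5]Br>>CCC(=O)[C@@:3]1(C)[S:2][O:9][C:8](C)=[C:5]1Br`. As drawn, from left to right, this step is a 1,3-dipolar cycloaddition of a sulfine (a thiocarbonyl oxide) to an alkyne. This sulfine has two forms, and this step starts from the one with the larger group on carbon across from the oxygen; its barrier and reaction energy count from that form alone. In what follows, partner A is `CCC(=O)/[C:3](C)=[S+:2]/[O-:9]`, which bears S2, C3 and O9, and partner B is `C[C:8]#[C:5]Br`, which bears C5 and C8.

In partner A, C3 bears a methyl group and a carbonyl group with an ethyl group on it, and it is doubly bonded to S2. S2 carries a formal positive charge and is joined to O9, which carries a formal negative charge. In partner B, a triple bond joins C5, which bears bromine, to C8, which bears a methyl group. Two bonds must form: C3-C5 and O9-C8. They close a five-membered ring of C3, S2, O9, C8 and C5. In the product, C3-S2 drops to a single bond, and C5-C8 is drawn as a double bond. How long are the forming bonds at the saddle point, and how much bonding do they already carry?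

The optimised structure has 2.25 Å for C3-C5 and 2.19 Å for O9-C8 at the transition state. The finished ring has C3-C5 measuring 1.51 Å at the product end of the path and O9-C8 measuring 1.36 Å. For the bonding itself, the bond orders are of Wiberg's kind, in the IAO basis and the charges are IAO charges, at B3LYP-D3(BJ)/def2-SVP. The bond order of C3-C5 at the transition state, 0.31, and that of O9-C8, 0.27, are about the same. In terms of progress, C3-C5 has made 32% of its change in bond order at the transition state, and O9-C8 has made 26% of its change in bond order. The two forming bonds show a synchronicity of 0.90 at the transition state. The bonds present in the partners stand at a C3-S2 bond order of 1.28 at the transition state, a C5-C8 bond order of 2.39 and an S2-O9 bond order of 1.16. Where does this place the saddle point on the path? This is an early transition state, and along the path the bonds change in one stage.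

Which partner gives electrons on the way there? Partner B has given up 0.03 e of charge at the transition state, and partner A has taken up 0.03 e of charge at the transition state.

How high is the climb? Here, unless something else is named, barriers are counted from the complex of the two partners and given in free energy (low modes after Grimme, 1 atm), in the gas phase, at ωB97M-V/def2-TZVP//B3LYP-D3(BJ)/def2-SVP. The calculation gives a 31.7 kcal/mol barrier above the complex of the two partners, in free energy (low modes after Grimme, 1 atm) at ωB97M-V/def2-TZVP//B3LYP-D3(BJ)/def2-SVP in the gas phase. What does it cost, in electronic energy, to bend each partner into shape? The electronic distortion energy of partner A at B3LYP-D3(BJ)/def2-SVP in the gas phase, 14.6 kcal/mol, and that of partner B, 13.8 kcal/mol, are about the same. The 14.6 kcal/mol of electronic energy to distort partner A, the 13.8 kcal/mol of electronic energy to distort partner B and the electronic interaction energy of -15.0 kcal/mol between them add up to the barrier of 13.4 kcal/mol in electronic energy above the separated molecules at B3LYP-D3(BJ)/def2-SVP in the gas phase.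

Where does the step end? The path closes with a reaction energy that comes to -44.7 kcal/mol between the minima at the two ends of the path, in free energy (low modes after Grimme, 1 atm) at ωB97M-V/def2-TZVP//B3LYP-D3(BJ)/def2-SVP in the gas phase.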